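We begin at the reactant end of the path, where the two partners have every bond as drawn on the left of this scheme: `COC(=O)[c:1]1c(=O)o[cH:5][cH:8][cH:4]1.NC(=O)[CH:2]=[CH2:3]>>COC(=O)[C@@:1]12C(=O)O[C@@H:5]([CH:8]=[CH:4]1)[CH2:3][C@H:2]2C(N)=O`. The step drawn here, read from left to right, is a Diels-Alder reaction of a 2-pyrone with an alkene.

Let us read the left side slowly. The pyrone is a six-membered ring. Going round it, we meet C1, the lactone carbonyl carbon, the ring oxygen, C5, C8 and C4. C1 carries the methyl ester group, and the lactone carbonyl carbon is its neighbour in the ring, so C1 is bonded to two carbonyl carbons. C4, C8 and C5 each carry one hydrogen, and C5 is the carbon bonded to the ring oxygen. Written with alternating bonds, the ring has its double bonds at C1-C4 and C8-C5. The alkene is short: C2 carries the primary amide group and one hydrogen, and C3 is its methylene end.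

Now the right side. The drawing pairs the atoms for us: C1-C2 forms, joining the ester-bearing carbon to the amide-bearing carbon, and C5-C3 forms, joining the methylene end to the carbon beside the ring oxygen. C1-C4, C8-C5 and C2-C3 each drop to a single bond, and C4-C8 rises to a double bond. C1 ends up with four carbon neighbours. C1 and C5 are now linked by three bridges: the lactone unit, the pair C4 and C8, and the pair C2 and C3.

For the energies from here on, the level is B3LYP-D3(BJ)/def2-SVP in the gas phase and the energies are given in electronic energy, unless something else is named; a barrier is counted from the complex of the two partners, and the bond orders are of Wiberg's kind, in the IAO basis and the charges are IAO charges.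

We put our eyes on C1 and C2, and on C5 and C3: at 4% of the stretch of the path in which the bonds change the electronic energy at B3LYP-D3(BJ)/def2-SVP in the gas phase is 7.4 kcal/mol above the complex of the two partners, with C1-C2 at 2.73 Å (bond order 0.05), C5-C3 at 2.53 Å (0.08).

Where does the transition state lie? The transition state comes at 42% of the stretch of the path in which the bonds change.

How high does it stand? The climb comes out as a barrier of 18.5 kcal/mol in electronic energy above the complex of the two partners at B3LYP-D3(BJ)/def2-SVP in the gas phase. Beside it stands a barrier of 21.3 kcal/mol in electronic energy above the complex of the two partners at ωB97M-V/def2-TZVP//B3LYP-D3(BJ)/def2-SVP in the gas phase.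

How far have the bond changes come at that saddle point? Judged by how far the bond changes have come at the transition state, 39% on average (under 40% early, over 60% late), the transition state is early; the per cent of the stretch says where it lies on the way, which is another measure.

The path has a single stage.

We return to C1-C2 and C5-C3 once more: at 74% of the stretch of the path in which the bonds change the electronic energy at B3LYP-D3(BJ)/def2-SVP in the gas phase is 4.3 kcal/mol above the complex of the two partners, with C1-C2 at 2.10 Å (bond order 0.63), C5-C3 at 1.61 Å (0.91).

The point at 74% of that stretch is not the path's end: its energy stands 23.2 kcal/mol above the minimum at the product end of the path. The calculation gives a reaction energy in electronic energy between the minima at the two ends of the path at B3LYP-D3(BJ)/def2-SVP in the gas phase that comes to -18.9 kcal/mol. For steps of this kind the more reliable ωB97M-V/def2-TZVP puts the reaction energy about 7 kcal/mol lower than B3LYP-D3(BJ)/def2-SVP does, which would make it about -26 kcal/mol for this step.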